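`CC(C)(C)[C:9](C(=[OH+])/[CH:3]=[CH:4]/F)=[CH2:8]`

A tert-butyl group sits on C9 and a fluorine on C4 in the reaction as drawn: `CC(C)(C)[C:9](C(=[OH+])/[CH:3]=[CH:4]/F)=[CH2:8]>>CC(C)(C)[C+:9]1C(O)=[CH:3][C@@H:4](F)[CH2:8]1`. The step drawn here, read from left to right, is a Nazarov cyclisation.

C9 holds the tert-butyl group, a double bond to the methylene end C8, and a single bond to the central carbon of the chain. That central carbon carries no label and no hydrogen; it is double bonded to an oxygen that bears a hydrogen and the positive charge of the molecule. On its other side stands C3, a carbon with one hydrogen, double bonded to C4, and C4 holds one hydrogen and the fluorine. So the reactant is a protonated ketone with an alkene on each side of the carbonyl carbon: one alkene ends in the bare methylene C8, the other in the fluorine-bearing C4. C8 and C4 are the two ends of this chain of five carbons, and they are the atoms that join. C8-C4 forms as the one new bond. C8-C9 drops to a single bond, and C3-C4 drops to a single bond.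

The product, `CC(C)(C)[C+:9]1[CH2:8][C@H:4](F)[CH:3]=C1O`, has a new five-membered carbon ring. In it C4 bears the fluorine and one hydrogen and is drawn as a stereocentre, C8 is a ring methylene, C3 has a double bond to the central carbon, which now holds a neutral hydroxyl group, and C9 bears the tert-butyl group and the positive charge.

B3LYP-D3(BJ)/def2-SVP, gas phase, for energies, geometries and harmonic frequencies alike; in this class one molecule passes through the saddle point, and both barriers count from the reactant at its lowest located minimum. Vibrations keep half a quantum each even at absolute zero: the zero-point energy; its change on the way to the saddle point goes into the barrier. 16.3 kcal/mol in electronic energy, 15.5 kcal/mol with zero-point energy: a correction of -0.8 kcal/mol. Four in five of 133 counted reactions of the class show a correction from -1.0 kcal/mol to -0.5 kcal/mol, median -0.8 kcal/mol. A margin of 0.3 kcal/mol around the electronic barrier less 0.8 kcal/mol took in at least four in five of these reactions: keep it for a further reaction. Here: 16.3 kcal/mol less 0.8 kcal/mol leaves 15.5 kcal/mol, against 15.5 kcal/mol computed: 0.0 kcal/mol apart, inside the margin.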